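On seeing `O[CH:6]1[CH:8]=[N:4][CH2:5]1` beside `O/[CH:6]=[CH:8]/[N:4]=[CH2:5]`, the forecaster thought of a thermal electrocyclic opening of a small unsaturated ring. The drawn structures give the bookkeeping. The reactant is a ring of four atoms, C6, C8, N4 and C5, with a hydroxyl group on C6 and a double bond between C8 and N4. In the product the ring is gone: C6-C5 breaks, C6-C8 rises to a double bond, C8-N4 drops to a single bond, and C5-N4 rises to a double bond. What remains is an open chain in which the two double bonds stand next to each other.

The forecaster reasoned that the barrier would be set by the twisting of both terminal carbons in a conrotatory sense while the ring bond stretches. It reasoned that the all-carbon parent ring should serve as the benchmark for the height of that climb. Two features were expected to bring the barrier below the benchmark. The forecaster argued that the ring nitrogen would make the framework around the breaking bond more polarizable, and that the new double bond to C5 should form readily. The forecaster also argued that the hydroxyl group on C6 would act as a donor at a breaking terminus, that it should stabilize developing positive character and the incipient enol double bond, and that it would rotate outward. For the geometry, the forecaster pictured a separation of the two termini that would lie beyond a single bond yet short of the opened chain, with the end groups expected to be partly rotated. The forecaster judged that an energy-releasing step with such a stretched bond and partial rotation should have a central transition state.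

The geometry comes before any energy. In the optimised structures the ring bond starts with C6-C5 at 1.57 Å at the reactant end of the path, and the saddle point has C6-C5 at 2.09 Å at the transition state. On this distance, the forecast of 2.15 Å for C6-C5 was 0.06 Å too long, which counts as a hit. In the saddle point the reacting atoms form a ring of four atoms, and the path has a single stage.

The question of height needs a convention: the level is ωB97M-V/def2-TZVP//B3LYP-D3(BJ)/def2-SVP in the gas phase and the energies are given in electronic energy, unless something else is named; a barrier is counted from the minimum at the reactant end of the path. For the opening of the ring the calculation gives a barrier of 28.2 kcal/mol in electronic energy above the minimum at the reactant end of the path at ωB97M-V/def2-TZVP//B3LYP-D3(BJ)/def2-SVP in the gas phase. The blind forecast of 27.0 kcal/mol for the barrier in electronic energy above the minimum at the reactant end of the path at ωB97M-V/def2-TZVP//B3LYP-D3(BJ)/def2-SVP in the gas phase was 1.2 kcal/mol too low, which counts as a hit. The two ends of the path are connected by a -4.3 kcal/mol reaction energy in electronic energy between the minima at the two ends of the path at ωB97M-V/def2-TZVP//B3LYP-D3(BJ)/def2-SVP in the gas phase.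

How far have the four bonds come at the saddle point? A word on definitions is needed here: bond orders are Wiberg bond orders in the IAO basis and charges are IAO charges, at B3LYP-D3(BJ)/def2-SVP. The breaking bond retains a C6-C5 bond order of 0.55 at the transition state, and C6-C5 stands at 46% of its change in bond order. Around the rest of the ring the analysis finds a C6-C8 bond order of 1.26, a C8-N4 bond order of 1.61 and a C5-N4 bond order of 1.33. As to where the saddle point lies along the path, the blind forecast that the transition state would be central holds: the saddle point is central.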